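Question: how high is the barrier of the step below, and what does that number depend on?

In `C/[N:9]=[CH:6]/[CH:5]=[CH:7]\[O:3][C:2](=O)c1ccc([N+](=O)[O-])cc1>>C[N:9](/[CH:6]=[CH:5]\[CH:7]=[O:3])[C:2](=O)c1ccc([N+](=O)[O-])cc1`, N9 is an imine nitrogen that bears a methyl group and is double-bonded to C6. C2 is an ester carbonyl carbon, bonded to O3 and to an aryl ring that carries a nitro group in the para position. O3 sits on C7, C7 is double-bonded to C5, and C5 is joined to C6. The N9-C2 bond forms and the O3-C2 bond breaks. Along the chain, C6-C5 rises to a double bond and C7-O3 rises to a double bond; N9-C6 drops to a single bond and C5-C7 drops to a single bond.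

As drawn, from left to right, this step is a 1,5-shift of an acyl group from oxygen to nitrogen.

The forecaster pictured N9 attacking C2 while O3 leaves. It thought the nitro group would make C2 more electrophilic. It reasoned that O3 would depart as the oxygen of a well stabilised conjugated aldehyde. The forecaster judged the imine nitrogen a decent but not strong nucleophile. For the energy of reaction, the product should lie below the reactant, with an amide and an aldehyde replacing an ester and an imine. The forecaster argued that the amide would be stabilised more strongly than the ester.

Unless something else is named, an energy here is an electronic energy at ωB97M-V/def2-TZVP on geometries from B3LYP-D3(BJ)/def2-SVP in the gas phase, and a barrier is counted from the reactant at its lowest located minimum. This step has a 12.7 kcal/mol barrier in electronic energy above the reactant at its lowest located minimum at ωB97M-V/def2-TZVP//B3LYP-D3(BJ)/def2-SVP in the gas phase. The blind forecast of 27.0 kcal/mol for the barrier in electronic energy above the reactant at its lowest located minimum at ωB97M-V/def2-TZVP//B3LYP-D3(BJ)/def2-SVP in the gas phase was 14.3 kcal/mol too high.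

Now the kinds of energy, beginning from that bare electronic figure. The zero-point correction brings a 12.5 kcal/mol barrier in electronic energy with zero-point energy above the reactant at its lowest located minimum at ωB97M-V/def2-TZVP//B3LYP-D3(BJ)/def2-SVP in the gas phase. As a shift, going from electronic energy to electronic energy with zero-point energy at B3LYP-D3(BJ)/def2-SVP in the gas phase moves the barrier, counted from the reactant at its lowest located minimum, by 0.2 kcal/mol, which counts as about the same.

The next quantity is the heat taken up at constant pressure on going from reactant to saddle point. Here the step has an 11.7 kcal/mol barrier in enthalpy above the reactant at its lowest located minimum at ωB97M-V/def2-TZVP//B3LYP-D3(BJ)/def2-SVP in the gas phase. On the shift, going from electronic energy to enthalpy at B3LYP-D3(BJ)/def2-SVP in the gas phase moves the barrier, counted from the reactant at its lowest located minimum, by 0.9 kcal/mol, which counts as about the same.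

The next kind is free energy, where the calculation arrives at a 14.7 kcal/mol barrier in free energy (harmonic, 1 atm) above the reactant at its lowest located minimum at ωB97M-V/def2-TZVP//B3LYP-D3(BJ)/def2-SVP in the gas phase. Its shift is plain: going from electronic energy to free energy (harmonic, 1 atm) at B3LYP-D3(BJ)/def2-SVP in the gas phase raises the barrier, counted from the reactant at its lowest located minimum, by 2.1 kcal/mol. The treatment of low modes gives a 14.0 kcal/mol barrier in free energy (low modes after Grimme, 1 atm) above the reactant at its lowest located minimum at ωB97M-V/def2-TZVP//B3LYP-D3(BJ)/def2-SVP in the gas phase. Going from electronic energy to free energy (low modes after Grimme, 1 atm) at B3LYP-D3(BJ)/def2-SVP in the gas phase raises the barrier, counted from the reactant at its lowest located minimum, by 1.3 kcal/mol.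

The standard state comes next. One treatment of the modes gives a 14.7 kcal/mol barrier in free energy (harmonic, 1 M) above the reactant at its lowest located minimum at ωB97M-V/def2-TZVP//B3LYP-D3(BJ)/def2-SVP in the gas phase. The other gives a 14.0 kcal/mol barrier in free energy (low modes after Grimme, 1 M) above the reactant at its lowest located minimum at ωB97M-V/def2-TZVP//B3LYP-D3(BJ)/def2-SVP in the gas phase.

The structures can also stay fixed while the method changes. Keeping the structures of the saddle point and of the minima on both sides as B3LYP-D3(BJ)/def2-SVP gave them, the barrier in electronic energy above the reactant at its lowest located minimum in the gas phase is 11.0 kcal/mol at B3LYP-D3(BJ)/def2-SVP, 12.4 kcal/mol at B3LYP-D3(BJ)/6-31G(d), 9.3 kcal/mol at PBE0-D3(BJ)/def2-SVP, 13.5 kcal/mol at ωB97X-D/def2-TZVP and 12.7 kcal/mol at ωB97M-V/def2-TZVP. Taken singly, going from B3LYP-D3(BJ)/def2-SVP to B3LYP-D3(BJ)/6-31G(d)//B3LYP-D3(BJ)/def2-SVP, in electronic energy in the gas phase, raises the barrier, counted from the reactant at its lowest located minimum, by 1.4 kcal/mol. In the same way, going from B3LYP-D3(BJ)/def2-SVP to PBE0-D3(BJ)/def2-SVP//B3LYP-D3(BJ)/def2-SVP, in electronic energy in the gas phase, lowers the barrier, counted from the reactant at its lowest located minimum, by 1.7 kcal/mol. The third comparison runs likewise: going from B3LYP-D3(BJ)/def2-SVP to ωB97X-D/def2-TZVP//B3LYP-D3(BJ)/def2-SVP, in electronic energy in the gas phase, raises the barrier, counted from the reactant at its lowest located minimum, by 2.4 kcal/mol.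

That leaves where the step leads. The path ends with a -4.1 kcal/mol reaction energy in electronic energy between the minima at the two ends of the path at ωB97M-V/def2-TZVP//B3LYP-D3(BJ)/def2-SVP in the gas phase. The geometry method has a -5.5 kcal/mol reaction energy in electronic energy between the minima at the two ends of the path at B3LYP-D3(BJ)/def2-SVP in the gas phase. The other count gives a -3.6 kcal/mol reaction energy in electronic energy between the separate, relaxed molecules of the two sides at ωB97M-V/def2-TZVP//B3LYP-D3(BJ)/def2-SVP in the gas phase. The blind forecast of -18.0 kcal/mol for the reaction energy in electronic energy between the separate, relaxed molecules of the two sides at ωB97M-V/def2-TZVP//B3LYP-D3(BJ)/def2-SVP in the gas phase was 14.4 kcal/mol too low.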